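Which bonds change in the step `C[SiH:6](C)[O:2]/[CH:9]=[CH:4]\[C:5](c1c(F)c(F)c(F)c(F)c1F)=[O:7]>>C[SiH:6](C)[O:7]/[C:5](c1c(F)c(F)c(F)c(F)c1F)=[CH:4]\[CH:9]=[O:2]`, and what barrier does it have?

Silicon atom Si6 carries two methyl groups and one hydrogen, and its fourth bond runs to O2. O2 is also bonded to C9, which bears one hydrogen and is double-bonded to C4. C4 bears one hydrogen and is joined by a single bond to C5. C5 is a ketone carbon: it holds O7 by a double bond and carries a pentafluorophenyl ring, with fluorine on all five remaining ring carbons. The reactant and the product are neutral isomers, with no formal charge on any atom.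

As drawn, from left to right, this step is a 1,5-shift of a silyl group between the two oxygens of a silyl enol ether of a 1,3-dicarbonyl compound.

The atoms O2, C9, C4, C5 and O7 make up the open chain that links the two oxygens, with Si6 attached at the O2 end in the reactant. In this step O7-Si6 forms and O2-Si6 breaks. Within the chain, C5-C4 rises to a double bond and C9-O2 rises to a double bond, while O7-C5 drops to a single bond and C4-C9 drops to a single bond. The two methyl groups and the hydrogen stay on Si6, the pentafluorophenyl ring stays on C5, and C4 and C9 each keep their hydrogen. In the product, Si6 is bonded to O7, C5 is double-bonded to C4 and bears the silyloxy oxygen, and C9 is an aldehyde carbon that holds O2 by a double bond.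

Both barriers are electronic energies in the gas phase, counted from the reactant at its lowest located minimum, on geometries from B3LYP-D3(BJ)/def2-SVP. At M06-2X/def2-TZVP this step's barrier is 10.9 kcal/mol, at ωB97M-V/def2-TZVP 9.4 kcal/mol: a move by -1.5 kcal/mol. Eight of ten of the 96 steps of its class computed alike show a move between -1.8 kcal/mol and -0.6 kcal/mol, with a median of -1.3 kcal/mol: this step lies inside that span. Add the class's median to a barrier at M06-2X/def2-TZVP: in eight of ten or more of these steps the sum lay within 0.7 kcal/mol of the barrier at ωB97M-V/def2-TZVP; on a next step of the class allow for as much. For this step the sum is 9.6 kcal/mol and the barrier at ωB97M-V/def2-TZVP 9.4 kcal/mol: 0.2 kcal/mol apart, within the allowance; with nothing added the two barriers lie 1.5 kcal/mol apart; this step is itself among the 96 steps counted.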